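I start with the drawing: `C[C:5]#[N+:2][S-:9].C[C:8](c1cccnc1)=[CH2:6]>>C[C:5]1=[N:2][S:9][C@:8](C)(c2cccnc2)[CH2:6]1`. C5 carries a methyl group. N2 stands between C5 and S9. S9 bears the formal negative charge and N2 the formal positive one. C8 carries a methyl group and a pyridyl ring. C6 is a bare methylene end. So the two alkene carbons differ: one holds two groups, the other holds none.

Two bonds form, C5-C6 and S9-C8. C6-C8 drops to a single bond. C5-N2 drops to a double bond. The drawn product holds a ring of five atoms. As drawn, from left to right, this step is a 1,3-dipolar cycloaddition of a nitrile sulfide to an alkene.

What should that cost? The forecaster reasoned that a nitrile sulfide was a high-energy, weakly bound dipole. It reasoned that such a dipole should react through an early transition state. The forecaster expected the methyl group to help the alkene react with the sulfur end. It thought the pyridyl ring would lower the alkene's accepting orbital. The forecaster pictured positive character at C8 spreading into that ring. For the whole step, the forecaster reasoned that two new sigma bonds would replace the alkene's pi bond and the dipole's weak pi bonding. It expected the step to relieve the dipole's instability as well. That should make the step strongly exothermic.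

Now I need numbers. The level is ωB97M-V/def2-TZVP//B3LYP-D3(BJ)/def2-SVP in the gas phase and the energies are given in electronic energy, unless something else is named; a barrier is counted from the separated molecules. I take the saddle point and count up from the two molecules apart. The calculation finds a barrier in electronic energy above the separated molecules at ωB97M-V/def2-TZVP//B3LYP-D3(BJ)/def2-SVP in the gas phase that comes to 9.9 kcal/mol. On the height of this climb, the blind forecast of 12.0 kcal/mol for the barrier in electronic energy above the separated molecules at ωB97M-V/def2-TZVP//B3LYP-D3(BJ)/def2-SVP in the gas phase was 2.1 kcal/mol too high. I keep that as my reference.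

Next I ask where the count begins. A second starting point gives a barrier in electronic energy above the complex of the two partners at ωB97M-V/def2-TZVP//B3LYP-D3(BJ)/def2-SVP in the gas phase that comes to 17.6 kcal/mol. I want the gap between the two zeros on its own. Counted from the complex of the two partners the barrier in electronic energy at B3LYP-D3(BJ)/def2-SVP in the gas phase is 9.5 kcal/mol higher than counted from the separated molecules. Keep basis-set superposition in mind: with a double-zeta basis, partners that sit close use each other's basis functions, so the complex and the saddle point both come out a few kcal/mol too low relative to the separated molecules.

Now I hold the geometries still and change only the method. Across the four levels, the barrier in electronic energy above the separated molecules in the gas phase, always with the saddle point and the minima on both sides as optimised at B3LYP-D3(BJ)/def2-SVP, comes to 3.7 kcal/mol at B3LYP-D3(BJ)/def2-SVP, 11.0 kcal/mol at M06-2X/def2-TZVP, 8.5 kcal/mol at ωB97X-D/def2-SVP and 9.9 kcal/mol at ωB97M-V/def2-TZVP. Two shifts against the geometry's own level come next. Going from B3LYP-D3(BJ)/def2-SVP to M06-2X/def2-TZVP//B3LYP-D3(BJ)/def2-SVP, in electronic energy in the gas phase, raises the barrier, counted from the separated molecules, by 7.2 kcal/mol. Likewise, going from B3LYP-D3(BJ)/def2-SVP to ωB97X-D/def2-SVP//B3LYP-D3(BJ)/def2-SVP, in electronic energy in the gas phase, raises the barrier, counted from the separated molecules, by 4.8 kcal/mol.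

Solvent comes last. Going from the gas phase to a conductor-like polarizable continuum model of acetonitrile at B3LYP-D3(BJ)/def2-SVP, in electronic energy, raises the barrier, counted from the separated molecules, by 2.6 kcal/mol, and going from the gas phase to the SMD (solvation model based on density) continuum model of acetonitrile at B3LYP-D3(BJ)/def2-SVP, in electronic energy, raises the barrier, counted from the separated molecules, by 3.0 kcal/mol. A second pair comes next. Going from the gas phase to a conductor-like polarizable continuum model of toluene at B3LYP-D3(BJ)/def2-SVP, in electronic energy, raises the barrier, counted from the separated molecules, by 1.4 kcal/mol, and going from the gas phase to the SMD (solvation model based on density) continuum model of toluene at B3LYP-D3(BJ)/def2-SVP, in electronic energy, raises the barrier, counted from the separated molecules, by 2.6 kcal/mol.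

One question remains: where does the step lead? I write down a reaction energy in electronic energy between the separate, relaxed molecules of the two sides at ωB97M-V/def2-TZVP//B3LYP-D3(BJ)/def2-SVP in the gas phase that comes to -48.0 kcal/mol. The blind forecast of -44.0 kcal/mol for the reaction energy in electronic energy between the separate, relaxed molecules of the two sides at ωB97M-V/def2-TZVP//B3LYP-D3(BJ)/def2-SVP in the gas phase was 4.0 kcal/mol too high. Then I note a reaction energy in electronic energy between the minima at the two ends of the path at ωB97M-V/def2-TZVP//B3LYP-D3(BJ)/def2-SVP in the gas phase that comes to -39.6 kcal/mol. I also note a reaction energy in electronic energy between the minima at the two ends of the path at B3LYP-D3(BJ)/def2-SVP in the gas phase that comes to -30.9 kcal/mol.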